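The forecaster could see the drawn structures, the list of bonds that change, and the method to be used. It could see no energy, no length and no geometry of the saddle point. The reactant is `CON(O)C(N)=O`, with labels `N[C:7](=O)[N:1](O)[O:3][CH3:9]`. N1 carries a hydroxyl group, the methoxy oxygen O3 and the carbonyl carbon C7, which in turn bears an amino group. The methyl carbon C9 sits on O3 and holds H9.

What must happen can be read off the two sides of the equation. C9-H9 breaks, N1-C7 breaks, and C7-H9 forms. The products are `N[CH:7]=O` and `[CH2-:9]/[O+:3]=[N:1]/O`, the second drawn with a formal negative charge on C9 and a formal positive charge on O3. The reacting atoms C9, O3, N1, C7 and H9 close a ring of five at the transition state.

How costly would such a step be? The forecaster reasoned that a hydrogen passed around so tight a cyclic arrangement should be unfavourable. It reasoned that the methoxy carbon would be a poor giver of hydride. It also thought that cleaving an amide-type bond would add to the cost. The forecaster judged that the groups on C7 and the hydroxyl on N1 could help somewhat, but that this help would not make up for the charge separation. A barrier above usual pericyclic values was therefore expected.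

Where on the path would the saddle point lie? The forecaster argued that the charge-separated fragment should be high in energy, so that the products would lie above the reactant. From this it inferred that the transition state would be late. The two breaking bonds were accordingly expected to be stretched, and N1-C7 was expected to be the one closer to gone.

Now to the geometry that the calculation delivers. The bond from the methyl carbon to the migrating hydrogen starts with C9-H9 measuring 1.10 Å at the reactant end of the path, and the optimised saddle point has C9-H9 measuring 1.54 Å at the transition state. On this distance, the forecast of 1.45 Å for C9-H9 is 0.09 Å shorter than the calculated value and counts as a hit.

The next question is the link between nitrogen and the carbonyl carbon. In the reactant minimum the structure shows N1-C7 measuring 1.44 Å at the reactant end of the path, and at the top of the path it shows N1-C7 measuring 2.16 Å at the transition state. The forecast of 2.05 Å for N1-C7 is 0.11 Å shorter than the calculated value and counts as a hit.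

What of the hydrogen's new partner? The saddle point has C7-H9 measuring 1.25 Å, against C7-H9 measuring 1.11 Å at the product end of the path. Setting the two bonds to H9 side by side, C7-H9 at the transition state, 1.25 Å, is shorter than C9-H9, 1.54 Å. The saddle point carries a single imaginary frequency of 636i cm-1, and within that motion C9-H9 makes up 57% of the stretching of the three forming and breaking bonds in the imaginary mode, while N1-C7 makes up 6% of the stretching of the three forming and breaking bonds in the imaginary mode.

How far have the bonds come in electronic terms? A word on definitions is needed here: the bond orders are of Wiberg's kind, in the IAO basis and the charges are IAO charges, at B3LYP-D3(BJ)/def2-SVP. By that count, C7-H9 has covered 68% of the way to its product bond order at the transition state, C9-H9 has covered 67% of the way to its product bond order and N1-C7 has covered 70% of the way to its product bond order. For the two breaking bonds, the bond order of C9-H9 at the transition state, 0.32, and that of N1-C7, 0.30, are about the same. Over the whole set, the three forming and breaking bonds have made 68% of their change in bond order on average at the transition state, and the path has a single stage. As to the place of the saddle point on the path, the blind forecast that the transition state would be late holds: this is a late transition state.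

The two bonds that only change their order can be looked at as well. The computed structure has a bond order of 1.24 for C9-O3 at the transition state and a bond order of 1.03 for N1-O3.

Does charge move on the atoms of the ring? The carbonyl carbon goes from 0.50 e on C7 at the reactant end of the path to 0.34 e on C7 at the transition state. The methyl carbon goes from -0.17 e on C9 at the reactant end of the path to -0.10 e on C9 at the transition state.

The energies remain, and they need a convention: what follows is electronic energy at ωB97M-V/def2-TZVP on geometries from B3LYP-D3(BJ)/def2-SVP in the gas phase wherever nothing else is named, with each barrier counted from the minimum at the reactant end of the path. The two ends of the path are separated by a 61.5 kcal/mol reaction energy in electronic energy between the minima at the two ends of the path at ωB97M-V/def2-TZVP//B3LYP-D3(BJ)/def2-SVP in the gas phase. Two further methods were applied to the same structures for the climb. One of them yields a 66.4 kcal/mol barrier in electronic energy above the minimum at the reactant end of the path at B3LYP-D3(BJ)/def2-SVP in the gas phase. The other yields a 76.3 kcal/mol barrier in electronic energy above the minimum at the reactant end of the path at M06-2X/def2-TZVP//B3LYP-D3(BJ)/def2-SVP in the gas phase. The reference method of this account arrives at a 74.7 kcal/mol barrier in electronic energy above the minimum at the reactant end of the path at ωB97M-V/def2-TZVP//B3LYP-D3(BJ)/def2-SVP in the gas phase. For the height of the climb, the blind forecast of 62.0 kcal/mol for the barrier in electronic energy above the minimum at the reactant end of the path at ωB97M-V/def2-TZVP//B3LYP-D3(BJ)/def2-SVP in the gas phase lies 12.7 kcal/mol under the calculated value.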